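How high is the barrier of the step `C=C(C(=O)C(F)(F)F)/[CH:8]=[CH:1]\[CH:2]=[CH:9]/[CH3:3]>>C=C(C(=O)C(F)(F)F)[CH2:8]/[CH:1]=[CH:2]\[CH:9]=[CH2:3]`, and where along the path does its transition state lie?

Good question, so let us read the structures as drawn. The reacting atoms stand at the two ends of a chain of five carbons: C3, C9, C2, C1, C8. C3 is a methyl carbon, bonded to C9 and carrying H3. C8 carries one hydrogen and is bonded to C1 and to a further carbon outside the chain. That carbon bears a methylene end and a carbonyl group, and the carbonyl carbon bears the trifluoromethyl group. Comparing the two sides, H3-C8 forms and H3-C3 breaks. Along the chain, C3-C9 rises to a double bond, C2-C1 rises to a double bond, C9-C2 drops to a single bond and C1-C8 drops to a single bond.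

As drawn, from left to right, this step is a [1,5]-sigmatropic hydrogen shift.

From the structures alone, what would you look for? The forecaster reasoned that the cis double bonds would bring C3 and C8 close together. It expected H3 to pass between them through a single cyclic transition state, with both partial bonds to hydrogen present at once. The forecaster expected the path to run through that one transition state in a single stage. The forecaster judged that H3 would stand roughly midway between C3 and C8 there, and it expected the transition state to be central with the two bond changes occurring together. The forecaster thought the cyclic arrangement would cost energy, and it expected the trifluoromethyl-bearing group on C8 to bring the barrier somewhat below that of unactivated systems.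

Now let us walk along the path, which calls for energies and bond orders. The level is B3LYP-D3(BJ)/def2-SVP in the gas phase, the energies are given in electronic energy and a barrier is counted from the minimum at the reactant end of the path, unless something else is named. Charges are IAO charges and bond orders are Wiberg bond orders in the IAO basis.

Take H3 and its two carbons, C3 and C8: once 49% of the stretch of the path in which the bonds change lies behind, the electronic energy at B3LYP-D3(BJ)/def2-SVP in the gas phase has come to 34.2 kcal/mol above the minimum at the reactant end of the path; H3-C8 measures 1.51 Å (bond order 0.38), H3-C3 measures 1.39 Å (0.52).

Where does the transition state lie? The transition state lies at 52% of the stretch of the path in which the bonds change. The blind forecast that the transition state would be central holds: early or late is judged here by the bond orders: on average the two forming and breaking bonds have come 49% of their way at the transition state (early under 40%, late over 60%), which makes it central; the place on the way, in per cent of the stretch, is a second measure.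

Do the two bonds to H3 change together or one after the other? The blind forecast that the two bonds would change together along the path holds: along the path H3-C3 and H3-C8 change together. Turning to the shape of the profile, the forecast that the path would run in one stage holds: the path runs in one stage.

How high is the climb? The calculation gives a barrier that comes to 38.3 kcal/mol above the minimum at the reactant end of the path, in electronic energy at ωB97M-V/def2-TZVP//B3LYP-D3(BJ)/def2-SVP in the gas phase. Beside it stands a barrier that comes to 34.6 kcal/mol above the minimum at the reactant end of the path, in electronic energy at B3LYP-D3(BJ)/def2-SVP in the gas phase. The blind forecast of 31.0 kcal/mol for the barrier in electronic energy above the minimum at the reactant end of the path at B3LYP-D3(BJ)/def2-SVP in the gas phase turned out 3.6 kcal/mol too low.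

Now look once more at H3 between C8 and C3: once 95% of the stretch of the path in which the bonds change lies behind, the electronic energy at B3LYP-D3(BJ)/def2-SVP in the gas phase has come to 16.0 kcal/mol above the minimum at the reactant end of the path; H3-C8 measures 1.12 Å (bond order 0.86), H3-C3 measures 2.01 Å (0.05). From the point at 95% of that stretch the energy has 12.8 kcal/mol yet to fall to the minimum at the product end of the path. The step comes with a 3.2 kcal/mol reaction energy between the minima at the two ends of the path, in electronic energy at B3LYP-D3(BJ)/def2-SVP in the gas phase.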